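`CS[C:6](=[S:8])[O:2][c:1]1ccccc1C(=O)C(F)(F)F`

Look at the atoms around the reacting centre, class. The ring carbon C1 carries the oxygen O2, and the ring carbon right beside C1 bears a ketone carbonyl with a trifluoromethyl group on it. O2 in turn is bonded to C6, and C6 also holds the doubly bonded sulfur S8 and a methylsulfanyl group. So C1 and S8 are connected through O2 and C6. Here is the step as drawn: `CS[C:6](=[S:8])[O:2][c:1]1ccccc1C(=O)C(F)(F)F>>CS[C:6]([S:8][c:1]1ccccc1C(=O)C(F)(F)F)=[O:2]`.

As drawn, from left to right, this step is a 1,3 shift of an aryl group from oxygen to sulfur in O-aryl thiono compounds.

What must change? C1-S8 forms as a new bond, and C1-O2 breaks. O2-C6 rises to a double bond, and C6-S8 drops to a single bond. The ring with its ketone side chain stays intact as drawn, and the methylsulfanyl group stays on C6.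

The saddle point for this change and the minima on both sides were optimised at B3LYP-D3(BJ)/def2-SVP in the gas phase. Every other level you meet below is a single point on those geometries. So two questions stand open. How high is this saddle point above the reactant? And how far does that number differ from level to level? Unless the sentence names something else, read every energy as electronic energy at B3LYP-D3(BJ)/def2-SVP in the gas phase and every barrier as measured from the reactant at its lowest located minimum.

Begin with the level of the optimisation: there the calculation gives a barrier of 36.7 kcal/mol at B3LYP-D3(BJ)/def2-SVP in the gas phase, in electronic energy, above the reactant at its lowest located minimum. Stay with that functional and change the basis set, and you have a barrier of 34.0 kcal/mol at B3LYP-D3(BJ)/def2-TZVP//B3LYP-D3(BJ)/def2-SVP in the gas phase, in electronic energy, above the reactant at its lowest located minimum. Now take a second functional with the basis set you started with: that brings a barrier of 36.0 kcal/mol at PBE0-D3(BJ)/def2-SVP//B3LYP-D3(BJ)/def2-SVP in the gas phase, in electronic energy, above the reactant at its lowest located minimum. Pair this second functional with the other basis set, and on those same geometries you get a barrier of 33.3 kcal/mol at PBE0-D3(BJ)/def2-TZVP//B3LYP-D3(BJ)/def2-SVP in the gas phase, in electronic energy, above the reactant at its lowest located minimum. What about a third functional with a basis set of its own? There you read a barrier of 40.3 kcal/mol at M06-2X/6-31G(d)//B3LYP-D3(BJ)/def2-SVP in the gas phase, in electronic energy, above the reactant at its lowest located minimum.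

Now the other end of the path. What does the product come to, counted from the reactant? In the same order of levels, you begin with a -11.9 kcal/mol reaction energy at B3LYP-D3(BJ)/def2-SVP in the gas phase, in electronic energy, between the reactant and the product, each at its lowest located minimum. Next stands a -14.5 kcal/mol reaction energy at B3LYP-D3(BJ)/def2-TZVP//B3LYP-D3(BJ)/def2-SVP in the gas phase, in electronic energy, between the reactant and the product, each at its lowest located minimum. The second functional brings a -12.2 kcal/mol reaction energy at PBE0-D3(BJ)/def2-SVP//B3LYP-D3(BJ)/def2-SVP in the gas phase, in electronic energy, between the reactant and the product, each at its lowest located minimum, and then a -14.5 kcal/mol reaction energy at PBE0-D3(BJ)/def2-TZVP//B3LYP-D3(BJ)/def2-SVP in the gas phase, in electronic energy, between the reactant and the product, each at its lowest located minimum. The third functional gives a -10.5 kcal/mol reaction energy at M06-2X/6-31G(d)//B3LYP-D3(BJ)/def2-SVP in the gas phase, in electronic energy, between the reactant and the product, each at its lowest located minimum.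

How far does each barrier stand from the one at the level that produced the geometries? Take the levels in turn. Going from B3LYP-D3(BJ)/def2-SVP to B3LYP-D3(BJ)/def2-TZVP//B3LYP-D3(BJ)/def2-SVP, in electronic energy in the gas phase, lowers the barrier, counted from the reactant at its lowest located minimum, by 2.7 kcal/mol. For the next level, going from B3LYP-D3(BJ)/def2-SVP to PBE0-D3(BJ)/def2-SVP//B3LYP-D3(BJ)/def2-SVP, in electronic energy in the gas phase, moves the barrier, counted from the reactant at its lowest located minimum, by 0.7 kcal/mol: the two values count as about the same. With the basis set changed as well, going from B3LYP-D3(BJ)/def2-SVP to PBE0-D3(BJ)/def2-TZVP//B3LYP-D3(BJ)/def2-SVP, in electronic energy in the gas phase, lowers the barrier, counted from the reactant at its lowest located minimum, by 3.4 kcal/mol. And for the third functional, going from B3LYP-D3(BJ)/def2-SVP to M06-2X/6-31G(d)//B3LYP-D3(BJ)/def2-SVP, in electronic energy in the gas phase, raises the barrier, counted from the reactant at its lowest located minimum, by 3.6 kcal/mol.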